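The forecaster thought first of a hydrogen that would have to cross the chain. In the reactant `O[CH2:9][C:1]#[C:4][CH:2]=[O:5]` the hydrogen H9 sits on C9, the carbon that also bears the hydroxyl group, and the aldehyde oxygen O5 stands at the other end of the chain, beyond C1, C4 and C2. In the product `O[CH:9]=[C:1]=[C:4]=[CH:2][OH:5]` the same hydrogen is bound to O5. As drawn, C9-H9 breaks and O5-H9 forms. Along the chain between them, C9-C1 rises to a double bond, the triple bond C1-C4 is drawn as a double bond in the product, C4-C2 rises to a double bond, and C2-O5 drops to a single bond. The atoms H9, C9, C1, C4, C2 and O5 make up a ring of six atoms at the transition state.

The forecaster reasoned that the difficulty would lie in the geometry. The two alkyne carbons C1 and C4 were expected to resist bending away from a linear arrangement. Bringing H9 within reach of O5 should, in the forecaster's view, demand heavy bending at both carbons, and that cost was expected to be paid before any benefit of the new bond could appear. The forecaster thought that the hydroxyl group on C9 and the carbonyl oxygen would help somewhat, but it reasoned that neither could make up for the bending. On this line of thought a high barrier was expected. The forecaster also judged the product to be the less stable side, and it reasoned that an aldehyde and a triple bond would be given up for a cumulated chain of double bonds carrying two enol hydroxyl groups. The forecaster concluded that the transition state should therefore be late. It pictured a carbon-hydrogen bond at C9 that would be substantially stretched, and it expected the hydrogen to stand closer to the oxygen than to the carbon.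

The calculation can be taken up item by item, beginning with the geometry of the saddle point. On the side of the new bond, the optimised structure has an O5-H9 distance of 1.25 Å at the transition state, against an O5-H9 distance of 0.97 Å at the product end of the path. For this length, the blind forecast of 1.18 Å for O5-H9 at the transition state came out 0.07 Å too short, which counts as a hit. On the side of the bond that is given up, the starting value is a C9-H9 distance of 1.11 Å at the reactant end of the path, and the saddle point shows a C9-H9 distance of 1.53 Å at the transition state. The forecast of 1.45 Å for C9-H9 came out 0.08 Å too short, which counts as a hit. The stationary point is characterised by a single imaginary frequency of 1505i cm-1. Within that mode, O5-H9 makes up 52% of the stretching of the two forming and breaking bonds in the imaginary mode, and C9-H9 makes up 48% of the stretching of the two forming and breaking bonds in the imaginary mode.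

The height of the saddle point comes next, and a convention is needed for it: energies are given in electronic energy at B3LYP-D3(BJ)/def2-SVP in the gas phase, unless something else is named, and a barrier is counted from the minimum at the reactant end of the path. Two further functionals were applied to the same structures. One of them yields a barrier in electronic energy above the minimum at the reactant end of the path at M06-2X/def2-TZVP//B3LYP-D3(BJ)/def2-SVP in the gas phase that comes to 60.8 kcal/mol. The other yields a barrier in electronic energy above the minimum at the reactant end of the path at ωB97M-V/def2-TZVP//B3LYP-D3(BJ)/def2-SVP in the gas phase that comes to 59.9 kcal/mol. At the level of the geometries themselves the calculation finds a barrier in electronic energy above the minimum at the reactant end of the path at B3LYP-D3(BJ)/def2-SVP in the gas phase that comes to 55.8 kcal/mol. Regarding this energy, the blind forecast of 50.0 kcal/mol for the barrier in electronic energy above the minimum at the reactant end of the path at B3LYP-D3(BJ)/def2-SVP in the gas phase came out 5.8 kcal/mol too low. Between the two minima the computed path has a reaction energy of 6.7 kcal/mol in electronic energy between the minima at the two ends of the path at B3LYP-D3(BJ)/def2-SVP in the gas phase.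

What remains is the place of the saddle point along the path, which is read from bond orders; by bond order is meant the Wiberg bond order in the IAO basis, by charge the IAO charge. As to the course of the path, the path runs in one stage, and along the path C9-H9 and O5-H9 change together. For the two bonds to hydrogen, O5-H9 stands at 55% of its change in bond order at the transition state, and C9-H9 stands at 63% of its change in bond order. In the mean, the two forming and breaking bonds have made 59% of their change in bond order on average. The chain between C9 and O5 shows a bond order of 1.41 for C9-C1, a bond order of 2.18 for C1-C4 and a bond order of 1.27 for C4-C2, and the carbonyl end has a bond order of 1.52 for C2-O5. All six bonds enter into a synchronicity of 0.93 at the transition state. On the position of the transition state, the blind forecast that the transition state would be late does not hold: the saddle point is central.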